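Start with the drawing, `CCC[C:3](=[C:1]=[O:6])[C:8](C)=[O:5].C[C:7]#[CH:4]>>CCC[c:3]1[c:1](=[O:6])[c:7](C)[cH:4][o:5][c:8]1C`, and with what sits on and next to the reacting atoms. On the left stands `CCC[C:3](=[C:1]=[O:6])[C:8](C)=[O:5]`, and C3 is its hub: C3 carries an unbranched propyl group, is double-bonded to C1, and is single-bonded to C8. The three carbons of that propyl group take no part in the bond changes. C1 bears nothing beyond C3 and its oxygen, O6, and these atoms make up the ketene unit. C8 is the carbonyl carbon of an acetyl group: it bears a methyl group and a double bond to O5. The other reactant, `C[C:7]#[CH:4]`, is propyne. Its triple bond runs between C4, which bears a hydrogen, and C7, which bears a methyl group. The product, `CCC[c:3]1[c:1](=[O:6])[c:7](C)[cH:4][o:5][c:8]1C`, keeps every one of these groups: propyl on C3, methyl on C8, methyl on C7, hydrogen on C4, and O6 on C1.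

The step drawn here, read from left to right, is a [4+2] cycloaddition of an alpha-oxoketene with an alkyne to a 4H-pyran-4-one.

Now the bonds. Two bonds form, and each joins one reactant to the other. O5-C4 is a new bond from the acetyl oxygen to the hydrogen-bearing alkyne carbon. C1-C7 is a new bond from the ketene carbon to the methyl-bearing alkyne carbon. No bond breaks outright; the remaining changes are changes of bond order. O5-C8 drops to a single bond, and C3-C1 drops to a single bond. C8-C3 rises to a double bond, and C4-C7 drops to a double bond. Walk round the product and the ring reads C3, C1, C7, C4, O5, C8, and back to C3: six atoms, five of them carbon and one oxygen. O5, C8, C3 and C1 come from the oxoketene, and C4 and C7 come from propyne. In that ring C8 and C4 flank O5, while C3 and C7 flank C1, and O6 stays outside the ring, on C1. The atoms joined by the new bonds differ in what they bear: C4 has its hydrogen, C7 its methyl group, C1 its oxygen O6, and O5 has nothing beyond C8.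

A bond's progress is the share made of its change in Wiberg bond order from end to end of the path; the energies, electronic, in the gas phase, at B3LYP-D3(BJ)/def2-SVP, count from the complex of the two partners. The barrier comes to 22.2 kcal/mol, the reaction energy to -61.6 kcal/mol. The saddle point has O5-C4 at 2.18 Å (bond order 0.20) and C1-C7 at 2.09 Å (bond order 0.33). The 244 steps of its class, computed alike, have a median of 24% for how far the two forming bonds have come at the saddle point, and eight of ten lie between 15% and 27%; here it is 24% on the mean: this step lies inside that span. Of these steps the half with a reaction energy of -58.4 kcal/mol or under has its saddle points at a median of 23%, the other half at 25%: in this class the bonds have come less far at the saddle points of the more downhill steps; this step is of the more downhill half. Taken class by class, 154 classes computed alike: the classes' saddle points lie at a median of 26% in the third with the most downhill median reaction energies (-108.0 kcal/mol to -35.0 kcal/mol), 39% in the middle third, 51% in the third at the uphill end (-10.0 kcal/mol to +38.3 kcal/mol); this step's class, at -58.4 kcal/mol, belongs to the first third; for related steps textbooks know this direction, the more downhill the earlier the saddle point, as the Hammond postulate. Over the steps of this step's class the bond in O5-C4's place is the further along at the saddle point in 0 of every 100, the one in C1-C7's place in 67; in 33 the two are level or no call can be made; for this step no call can be made. A next step of this step's class has 9 points to allow for around the class's median: eight of ten or more of its steps keep within that; less far the more downhill that next step is.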